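The step as drawn is `C[C:2]#[N+:5][N-:9]c1ccccc1.C[C:8]#[CH:1]>>C[c:2]1[n:5][n:9](-c2ccccc2)[cH:1][c:8]1C`. In `C[C:2]#[N+:5][N-:9]c1ccccc1`, a methyl group sits on C2 and a phenyl ring on N9. N5 stands between them, with the formal positive charge on N5 and the formal negative charge on N9. In `[CH:1]#[C:8]C`, a methyl group sits on C8, and C1 carries a hydrogen.

Which bonds must form? C2-C8 forms between the two carbons that bear methyl groups, and N9-C1 forms between the nitrogen that bears the phenyl ring and the carbon that bears the hydrogen. In `C[c:8]1[cH:1][n:9](-c2ccccc2)[n:5][c:2]1C`, C2, N5, N9, C1 and C8 make up a five-membered ring, and the two methyl groups stand on neighbouring ring carbons.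

The step drawn here, read from left to right, is a 1,3-dipolar cycloaddition of a nitrile imine to an alkyne.

How high is the barrier to this step, and what does the whole step yield? The saddle point and the minima on both sides were optimised at B3LYP-D3(BJ)/def2-SVP. Unless something else is named, an energy here is an electronic energy at B3LYP-D3(BJ)/def2-SVP in the gas phase and a barrier is counted from the separated molecules. The calculation places the saddle point at a barrier of 6.3 kcal/mol at B3LYP-D3(BJ)/def2-SVP in the gas phase, in electronic energy, above the separated molecules. The whole step comes out with a reaction energy of -105.0 kcal/mol at B3LYP-D3(BJ)/def2-SVP in the gas phase, in electronic energy, between the separate, relaxed molecules of the two sides.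

What happens to these two numbers when the basis set alone is changed? Every further level here is a single point on the optimised structures. The calculation with the second basis set yields a barrier of 8.2 kcal/mol at B3LYP-D3(BJ)/def2-TZVP//B3LYP-D3(BJ)/def2-SVP in the gas phase, in electronic energy, above the separated molecules. For the whole step, there is a reaction energy of -97.5 kcal/mol at B3LYP-D3(BJ)/def2-TZVP//B3LYP-D3(BJ)/def2-SVP in the gas phase, in electronic energy, between the separate, relaxed molecules of the two sides. In terms of the saddle point, going from B3LYP-D3(BJ)/def2-SVP to B3LYP-D3(BJ)/def2-TZVP//B3LYP-D3(BJ)/def2-SVP, in electronic energy in the gas phase, raises the barrier, counted from the separated molecules, by 1.9 kcal/mol.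

And when the basis set of the original level is kept and the functional is changed? The next single point yields a barrier of 6.2 kcal/mol at PBE0-D3(BJ)/def2-SVP//B3LYP-D3(BJ)/def2-SVP in the gas phase, in electronic energy, above the separated molecules. Its value for the whole step is a reaction energy of -115.4 kcal/mol at PBE0-D3(BJ)/def2-SVP//B3LYP-D3(BJ)/def2-SVP in the gas phase, in electronic energy, between the separate, relaxed molecules of the two sides. Going from B3LYP-D3(BJ)/def2-SVP to PBE0-D3(BJ)/def2-SVP//B3LYP-D3(BJ)/def2-SVP, in electronic energy in the gas phase, moves the barrier, counted from the separated molecules, by 0.1 kcal/mol: the two values count as about the same.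

One more functional remains, on the same basis set. Here the calculation yields a barrier of 9.2 kcal/mol at ωB97X-D/def2-SVP//B3LYP-D3(BJ)/def2-SVP in the gas phase, in electronic energy, above the separated molecules. The whole step has a reaction energy of -113.6 kcal/mol at ωB97X-D/def2-SVP//B3LYP-D3(BJ)/def2-SVP in the gas phase, in electronic energy, between the separate, relaxed molecules of the two sides. Going from B3LYP-D3(BJ)/def2-SVP to ωB97X-D/def2-SVP//B3LYP-D3(BJ)/def2-SVP, in electronic energy in the gas phase, raises the barrier, counted from the separated molecules, by 2.9 kcal/mol.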